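`C[C:5]1=[C:6](F)[CH2:9][C:1](=O)[O:8][CH2:3]1`

The one change in this pair: the group on C6 is fluoro in `C[C:5]1=[C:6](F)[CH2:9][C:1](=O)[O:8][CH2:3]1` and 4-(trifluoromethyl)phenyl in `C[C:5]1=[C:6](c2ccc(C(F)(F)F)cc2)[CH2:9][C:1](=O)[O:8][CH2:3]1`. Everything else is identical. The ring runs C1, O8, C3, C5, C6, C9 and back to C1, with a methyl group on C5 and a carbonyl oxygen on C1.

The step, drawn for the fluoro member: `C[C:5]1=[C:6](F)[CH2:9][C:1](=O)[O:8][CH2:3]1>>C[C:5]([C:6](F)=[CH2:9])=[CH2:3].O=[C:1]=[O:8]`. Carbon dioxide leaves from C1 and O8, and the diene `[CH2:3]=[C:5](C)[C:6](=[CH2:9])F` remains. Reading the bonds off the drawing: C9-C1 breaks and C3-O8 breaks. C9-C6 rises to a double bond, and so does C5-C3. C6-C5 drops to a single bond, and O8-C1 gains double-bond character.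

So where does the group sit? C6 is itself a reacting atom: its double bond to C5 moves over to C9. C9 is also one end of the breaking C9-C1. C3, the carbon end of the other breaking bond, is reached from C6 through C5.

Open questions for later me: does swapping the group move the barrier, and by how much? Does C9-C1, one atom from the group, respond at the saddle point? Does C3-O8, one atom further out, respond? And where does the step end in each member?

Barriers come up now. Barriers are counted from the reactant at its lowest located minimum; unless something else is named they are given in electronic energy, in the gas phase, at ωB97M-V/def2-TZVP//B3LYP-D3(BJ)/def2-SVP. In the calculation, from the fluoro member to the 4-(trifluoromethyl)phenyl member the barrier in electronic energy above the reactant at its lowest located minimum at ωB97M-V/def2-TZVP//B3LYP-D3(BJ)/def2-SVP in the gas phase goes up by 1.4 kcal/mol, from 43.4 kcal/mol to 44.8 kcal/mol.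

On to the two saddle points. Bond orders are Wiberg bond orders in the IAO basis, at B3LYP-D3(BJ)/def2-SVP. For their place along the path, the transition state is central in both members.

Start with C9-C1, the breaking bond nearest the group, and with the overall progress of the two breaking bonds. The two members are about the same in the C9-C1 distance, the mean share of their change in bond order that the two breaking bonds have made and the synchronicity, all at the transition state.

Now C3-O8: how long is it in each structure? C3-O8 at the transition state of the 4-(trifluoromethyl)phenyl member, 2.25 Å, is longer than that bond at the transition state of the fluoro member, 2.19 Å.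

Which breaking bond has come further within each member? Fluoro member: C3-O8 is further along than C9-C1 at the transition state of the fluoro member. Other member: at the transition state of the 4-(trifluoromethyl)phenyl member, C9-C1 is less advanced than C3-O8.

Then the far end of the step, with the diene and carbon dioxide apart. By the computed energies, the reaction energy in electronic energy between the separate, relaxed molecules of the two sides at ωB97M-V/def2-TZVP//B3LYP-D3(BJ)/def2-SVP in the gas phase for the fluoro member, 0.7 kcal/mol, is lower than that for the 4-(trifluoromethyl)phenyl member, 2.5 kcal/mol.

One more look at the two barriers: the barrier in electronic energy above the reactant at its lowest located minimum at B3LYP-D3(BJ)/def2-SVP in the gas phase for the fluoro member, 38.5 kcal/mol, and that for the 4-(trifluoromethyl)phenyl member, 38.7 kcal/mol, are about the same.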